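The 2-furyl member: `[CH3:7][OH:1].COC[C:6](c1ccco1)=[O:2]>>[CH2:7]=[O:1].COC[C@H:6](c1ccco1)[OH:2]`. The isobutyl member: `[CH3:7][OH:1].COC[C:6](CC(C)C)=[O:2]>>[CH2:7]=[O:1].COC[C@H:6](CC(C)C)[OH:2]`.

The two reactions shown share their class: either one, taken from left to right as drawn, is an uncatalysed transfer of two hydrogens from an alcohol to a carbonyl group.

Same in both members: methanol stands on the left-hand side and formaldehyde on the right-hand side. Methanol's partner on the left is a ketone, with C6 as its carbonyl carbon, O2 as its carbonyl oxygen and a methoxymethyl group on C6. On the right, that partner is a secondary alcohol, with O2 as its hydroxyl oxygen. Two bonds are new on the right: H7-C6 forms and H1-O2 forms. Two are gone from the left: H7-C7 breaks and O1-H1 breaks. C7-O1 rises to a double bond, and C6-O2 drops to a single bond.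

One group separates the members: the remaining substituent on C6. The 2-furyl group is a five-membered ring with one oxygen. It is joined to C6 through the ring carbon next to that oxygen. The isobutyl group is joined to C6 through its methylene carbon. In each member the group sits directly on C6, an atom whose bonds change. On the left C6 is the carbonyl carbon, and on the right it is the alcohol carbon bearing the former H7. On both sides the group lies in a separate molecule from C7 and O1.

The four numbers rest on the structures optimised at B3LYP-D3(BJ)/def2-SVP; a difference of 1.0 kcal/mol or less is too close to call; above that, the lower reaction energy is the more negative or less positive one; only the level changes; the reaction energies stay electronic and in the gas phase; right-hand side less left-hand side, taken between the separate, relaxed molecules of the two sides: that is either member's reaction energy.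

At B3LYP/def2-SVP, 8.5 kcal/mol is computed as the reaction energy of the 2-furyl member, 6.9 kcal/mol as that of the isobutyl member, so that the isobutyl member lies 1.6 kcal/mol lower.

Taken at B3LYP-D3(BJ)/def2-SVP, the reaction energy is 8.4 kcal/mol in the 2-furyl member's case and 5.8 kcal/mol in the isobutyl member's; the two differ by 2.6 kcal/mol, with the isobutyl member the lower.

The isobutyl member's reaction energy less the 2-furyl member's equals the energy of an exchange on paper, in which the isobutyl member's reaction runs forwards and the 2-furyl member's backwards.

On going from B3LYP/def2-SVP to B3LYP-D3(BJ)/def2-SVP the reaction energy of the 2-furyl member shifts by -0.1 kcal/mol, the one of the isobutyl member by -1.1 kcal/mol; that takes the difference from -1.6 kcal/mol to -2.6 kcal/mol: a change of 1.0 kcal/mol.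

Within the class (249 counted pairs from 225 reactions), a pair's difference changes by a median of 0.2 kcal/mol, against 0.6 kcal/mol for a reaction energy alone, both as sizes; in eight pairs out of ten the change is 0.4 kcal/mol or less; for the 162 pairs that can be ranked at B3LYP/def2-SVP, the ranking at B3LYP-D3(BJ)/def2-SVP is the same in 152, reversed in none and too close to call in 10; this pair is part of that count.

On a further pair from this class, the difference at B3LYP/def2-SVP is kept as the estimate at B3LYP-D3(BJ)/def2-SVP, with 0.4 kcal/mol either way covering eight cases out of ten; in 152 of the 162 ranked pairs the lower member stays the same; for a single reaction energy the median shift is 0.6 kcal/mol, two times the difference's 0.2 kcal/mol or more; agreement between the two settings is counted; the accuracy of either level is a separate matter.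

This pair's own difference changes by 1.0 kcal/mol between the two settings, outside the rule's 0.4 kcal/mol; at B3LYP/def2-SVP as at B3LYP-D3(BJ)/def2-SVP, the lower reaction energy belongs to the isobutyl member.

How often such an estimate holds was counted on some computed cases of the class; for further cases it may hold less often.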